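`N#C[C:2]#[N+:1][O-:4].COC(=O)[C:8]1=[CH:5]CCC1=O`

What does one group on C8 do to the barrier of this ring closure, and what differs at the transition state? Here is the methoxycarbonyl member: `N#C[C:2]#[N+:1][O-:4].COC(=O)[C:8]1=[CH:5]CCC1=O>>COC(=O)[C@:8]12C(=O)CC[C@H:5]1[O:4][N:1]=[C:2]2C#N`. Here is the methyl member: `N#C[C:2]#[N+:1][O-:4].C[C:8]1=[CH:5]CCC1=O>>C[C@:8]12C(=O)CC[C@H:5]1[O:4][N:1]=[C:2]2C#N`.

Look at what the two have in common. The partner `N#C[C:2]#[N+:1][O-:4]` offers C2 and O4 as its two ends, with N1 between them. The other molecule is a five-membered ring ketone with a double bond C8-C5, and C8 stands next to the ketone carbon. Two bonds form, C2-C8 and O4-C5, and C8-C5 drops to a single bond, while N1-C2 drops from a triple to a double bond. Count the atoms of the new ring in the product: C2, N1, O4, C5 and C8, five in all.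

Now the one change. In `C[C:8]1=[CH:5]CCC1=O` C8 carries a methyl group, and in `COC(=O)[C:8]1=[CH:5]CCC1=O` it carries a methoxycarbonyl group. So the varied group sits directly on an atom that gains a bond, and C5, the other carbon that gains one, is its neighbour. What does that do to the barrier? Does the group touch only C2-C8, the bond at its own carbon, or does O4-C5 feel it as well? And what happens to the charges on the two carbons?

Before you read any energy, fix the ground rules: the level is ωB97M-V/def2-TZVP//B3LYP-D3(BJ)/def2-SVP in the gas phase and the energies are given in electronic energy, unless something else is named; a barrier is counted from the separated molecules. So how high is the barrier in each member? From the methyl member to the methoxycarbonyl member the barrier in electronic energy above the separated molecules at ωB97M-V/def2-TZVP//B3LYP-D3(BJ)/def2-SVP in the gas phase goes down by 2.1 kcal/mol, from 14.0 kcal/mol to 11.9 kcal/mol. You can set a second pair of numbers beside that: the barrier in electronic energy above the separated molecules at B3LYP-D3(BJ)/def2-SVP in the gas phase for the methyl member, 10.4 kcal/mol, is higher than that for the methoxycarbonyl member, 8.4 kcal/mol.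

Now go to the transition state of each member. For everything you read there, the bond orders are of Wiberg's kind, in the IAO basis and the charges are IAO charges, at B3LYP-D3(BJ)/def2-SVP. Where on the path does it stand? The transition state is early in both members. How do the two new bonds compare in the methoxycarbonyl member? At the transition state of the methoxycarbonyl member, O4-C5 and C2-C8 are about equally far along. Now lay the two members side by side: the two members are about the same in the share of its change in bond order that C2-C8 has made, the share of its change in bond order that O4-C5 has made, the charge on C2 and the charge on O4, all at the transition state. And where does the step end? The reaction energy in electronic energy between the separate, relaxed molecules of the two sides at ωB97M-V/def2-TZVP//B3LYP-D3(BJ)/def2-SVP in the gas phase for the methyl member, -46.9 kcal/mol, and that for the methoxycarbonyl member, -47.5 kcal/mol, are about the same.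

That leaves the two carbons of the old double bond. The atom that carries the group is C8. What charge does it hold? The charge on C8 at the transition state of the methyl member, -0.05 e, is more positive than that at the transition state of the methoxycarbonyl member, -0.13 e. Move on to its neighbour. What charge sits on C5? The charge on C5 at the transition state of the methoxycarbonyl member, -0.03 e, is more positive than that at the transition state of the methyl member, -0.07 e. Does the charge on C5 go along with the barrier here?

In this pair the lower barrier in electronic energy above the separated molecules at ωB97M-V/def2-TZVP//B3LYP-D3(BJ)/def2-SVP in the gas phase goes with the less negative charge on C5 at the transition state.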